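`COC[C@H:2]1[CH:9]=[N:6][CH2:7]1`

The bond C2-C7 has to break in `COC[C@H:2]1[CH:9]=[N:6][CH2:7]1>>COC/[CH:2]=[CH:9]/[N:6]=[CH2:7]`. C2-C9 rises to a double bond. N6-C7 rises to a double bond. C9-N6 drops to a single bond. Between atoms that start apart, the drawing shows no new bond. The step drawn here, read from left to right, is a four-electron ring opening of a 1-azetine.

What do the two ends of the step look like? The reactant is a four-membered ring of one nitrogen and three carbons, and a methoxymethyl group hangs on one of the ring carbons. The product is an open chain with two double bonds, that same group at one end and a methylene end at the other. The stereocentre at C2 of the reactant is gone in the product.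

How high does the path climb between these two ends? The answer can be quoted as several numbers, all belonging to one saddle point, and each needs its terms named. What follows is electronic energy at ωB97M-V/def2-TZVP on geometries from B3LYP-D3(BJ)/def2-SVP in the gas phase wherever nothing else is named, with each barrier counted from the reactant at its lowest located minimum. The ring opening comes with a barrier in electronic energy above the reactant at its lowest located minimum at ωB97M-V/def2-TZVP//B3LYP-D3(BJ)/def2-SVP in the gas phase that comes to 35.8 kcal/mol.

What happens to that number when the structures stay as they are and the energy alone is taken from other levels? With the saddle point and the minima on both sides kept as optimised at B3LYP-D3(BJ)/def2-SVP, the barrier in electronic energy above the reactant at its lowest located minimum in the gas phase comes to 32.9 kcal/mol at B3LYP-D3(BJ)/def2-SVP, 35.4 kcal/mol at M06-2X/def2-TZVP, 34.5 kcal/mol at PBE0-D3(BJ)/def2-TZVP, 36.4 kcal/mol at ωB97X-D/def2-TZVP and 35.8 kcal/mol at ωB97M-V/def2-TZVP.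

How far does each of three of these levels stand from the level that made the geometries? For the first of three comparisons, going from B3LYP-D3(BJ)/def2-SVP to M06-2X/def2-TZVP//B3LYP-D3(BJ)/def2-SVP, in electronic energy in the gas phase, raises the barrier, counted from the reactant at its lowest located minimum, by 2.4 kcal/mol. In a second comparison, going from B3LYP-D3(BJ)/def2-SVP to PBE0-D3(BJ)/def2-TZVP//B3LYP-D3(BJ)/def2-SVP, in electronic energy in the gas phase, raises the barrier, counted from the reactant at its lowest located minimum, by 1.6 kcal/mol. And in a third, going from B3LYP-D3(BJ)/def2-SVP to ωB97X-D/def2-TZVP//B3LYP-D3(BJ)/def2-SVP, in electronic energy in the gas phase, raises the barrier, counted from the reactant at its lowest located minimum, by 3.5 kcal/mol.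

Where does the step lead, once the ring is open? The path ends at `C=N/C=C/COC`. The opening has a -3.9 kcal/mol reaction energy in electronic energy between the minima at the two ends of the path at ωB97M-V/def2-TZVP//B3LYP-D3(BJ)/def2-SVP in the gas phase. The same pair of minima shows a -8.0 kcal/mol reaction energy in electronic energy between the minima at the two ends of the path at B3LYP-D3(BJ)/def2-SVP in the gas phase.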